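How high is the barrier of this step, and what does its transition state look like: `C/[C:2](C1OCCO1)=[S+:5]\[O-:3].C[CH:9]=[CH2:1]>>C[C@@:2]1(C2OCCO2)[S:5][O:3][C@@H:9](C)[CH2:1]1`?

On seeing these structures, the forecaster thought of the three-atom unit running from C2 through S5 to O3 as a sluggish one. It reasoned that the climb should be set mainly by the lost conjugation along that unit and by the distortion of both molecules into the ring geometry. It then guessed a value for the barrier.

Let us read the drawing together before going on. On the left, C2 carries a methyl group and a five-membered ring with two oxygens, and it is double-bonded to S5, which bears a positive charge. S5 is joined to O3, which bears a negative charge. On the other side stands a three-carbon alkene: C9 carries a methyl group and is double-bonded to the methylene end, C1. The drawn product has two new bonds, C2-C1 and O3-C9, and these close a five-membered ring of C2, S5, O3, C9 and C1. C2-S5 drops to a single bond, and C1-C9 drops to a single bond as well. The approach treated here is exo.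

As drawn, from left to right, this step is a 1,3-dipolar cycloaddition of a sulfine (a thiocarbonyl oxide) to an alkene.

Partner A is `C/[C:2](=[S+:5]\[O-:3])C1OCCO1`, which bears C2, O3 and S5, and partner B is `[CH2:1]=[CH:9]C`, which bears C1 and C9.

Two more expectations belong here. The forecaster guessed a length for each forming bond at the transition state, with O3-C9 slightly the shorter of the two. The forecaster concluded that the transition state should be central because both forming bonds should still be long and the ring only partly closed while the reaction should be clearly exothermic.

Now to the calculation, one item at a time. Start with the carbon end of the new ring. The optimised structure has C2-C1 at 2.15 Å at the transition state. The forecast of 2.25 Å for C2-C1 is 0.10 Å longer than the calculated value and counts as a hit. Next, the oxygen end. Here the calculation has O3-C9 at 2.29 Å. The forecast of 2.20 Å for O3-C9 is 0.09 Å shorter than the calculated value and counts as a hit. The guess that O3-C9 would be the shorter forming bond, however, does not hold: C2-C1 is the shorter at the transition state. For scale, the ring has C2-C1 at 1.54 Å at the product end of the path and O3-C9 at 1.43 Å.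

Lengths are one measure, and bond orders are another. Charges are IAO charges and bond orders are Wiberg bond orders in the IAO basis, at B3LYP-D3(BJ)/def2-SVP. Along the path the bonds change in one stage. The two forming bonds show a C2-C1 bond order of 0.41 at the transition state and an O3-C9 bond order of 0.28. Among the bonds present from the start, the structure has a C2-S5 bond order of 1.24, a C1-C9 bond order of 1.52 and an S5-O3 bond order of 1.14. C2-C1 stands at 41% of its change in bond order, and O3-C9 stands at 30% of its change in bond order. On average the two forming bonds stand at 36% of their change in bond order, with a synchronicity of 0.84 at the transition state. The blind forecast that the transition state would be central does not hold: the transition state is early.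

Charge moves between the partners as well: partner A has taken up 0.12 e of charge at the transition state, and partner B has given up 0.12 e of charge at the transition state. At C2 you find a charge of -0.22 e on C2 at the reactant end of the path beside a charge of -0.13 e on C2 at the transition state. The orbitals are worth a look too, with the HOMO of partner A at -6.6 eV at B3LYP-D3(BJ)/def2-SVP and the LUMO of partner A at -2.0 eV at B3LYP-D3(BJ)/def2-SVP. Beside them stand the HOMO of partner B at -7.0 eV at B3LYP-D3(BJ)/def2-SVP and the LUMO of partner B at 0.4 eV at B3LYP-D3(BJ)/def2-SVP. The gap from the HOMO of partner A to the LUMO of partner B at B3LYP-D3(BJ)/def2-SVP, 7.0 eV, is larger than the gap from the HOMO of partner B to the LUMO of partner A at B3LYP-D3(BJ)/def2-SVP, 5.0 eV.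

Now the height of the climb. Barriers are counted from the separated molecules; unless something else is named they are given in electronic energy, in the gas phase, at ωB97M-V/def2-TZVP//B3LYP-D3(BJ)/def2-SVP. Begin with the energy of bending the two partners. The 18.6 kcal/mol of electronic energy to distort partner A, the 6.5 kcal/mol of electronic energy to distort partner B and the electronic interaction energy of -14.0 kcal/mol between them add up to the barrier of 11.1 kcal/mol in electronic energy above the separated molecules at B3LYP-D3(BJ)/def2-SVP in the gas phase. Over the whole step the calculation has a reaction energy in electronic energy between the separate, relaxed molecules of the two sides at ωB97M-V/def2-TZVP//B3LYP-D3(BJ)/def2-SVP in the gas phase that comes to -39.1 kcal/mol. Does the height depend on the method of the calculation? On the geometries optimised at B3LYP-D3(BJ)/def2-SVP, the saddle point's and those of the minima on both sides, the barrier in electronic energy above the separated molecules in the gas phase comes to 11.1 kcal/mol at B3LYP-D3(BJ)/def2-SVP, 20.5 kcal/mol at B3LYP/6-31G(d), 11.1 kcal/mol at PBE0-D3(BJ)/def2-SVP, 24.1 kcal/mol at ωB97X-D/def2-TZVP and 21.9 kcal/mol at ωB97M-V/def2-TZVP. The blind forecast of 20.0 kcal/mol for the barrier in electronic energy above the separated molecules at ωB97M-V/def2-TZVP//B3LYP-D3(BJ)/def2-SVP in the gas phase lies 1.9 kcal/mol under the calculated value and counts as a hit.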